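Which bonds have to be made and broken in `C[C@H:6](C1CCC1)[OH:5].C/[CH:8]=[N:3]/C>>C[C:6](C1CCC1)=[O:5].C[CH2:8][NH:3]C`, and what becomes of its barrier?

As drawn, from left to right, this step is an uncatalysed transfer of two hydrogens from an alcohol to an imine.

H6-C8 and H5-N3 have to be made, and H6-C6 and O5-H5 have to be broken. Each of these four bonds has a hydrogen at one end. Both hydrogens start on the alcohol, H6 on carbon and H5 on oxygen. Both end on the imine, H6 on carbon and H5 on nitrogen. The pairing is therefore carbon to carbon and oxygen to nitrogen.

Take the alcohol. C6 bears a methyl group, a cyclobutyl ring, O5 and H6, so it is a secondary alcohol carbon. These four groups are all different, and C6 is a stereocentre, drawn with one definite configuration. The ring has four carbon atoms and is joined to C6 through one of them. O5 bears C6 and H5.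

Now the imine. C8 and N3 share the double bond. C8 bears a methyl group and one hydrogen, which carries no label and stays in place. N3 bears a methyl group and no hydrogen as drawn. Neither molecule carries a formal charge.

Beyond the four bonds to hydrogen, two bonds change their order. C6-O5 rises to a double bond, and C8-N3 drops to a single bond. The cyclobutyl ring and the methyl groups on C6, C8 and N3 are the same on both sides of the arrow.

What is new on the right is a ketone and a secondary amine. In the ketone, C6 has lost its stereocentre and bears a double bond to O5. In the amine, C8 bears two hydrogens, the former H6 among them, and N3 bears the former H5, so that N3 carries an ethyl group, a methyl group and a hydrogen.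

In this class two molecules meet at the saddle point; level, geometries and harmonic frequencies: B3LYP-D3(BJ)/def2-SVP; ideal gases, 298.15 K, 1 atm each; barriers count from the separated molecules.

From electronic to Gibbs free energy a barrier adds three changes: zero-point energy, thermal enthalpy, and entropy times minus the temperature.

The barrier goes from 18.5 kcal/mol in electronic energy to 29.1 kcal/mol in free energy: by +10.6 kcal/mol.

By itself the entropy term is +12.9 kcal/mol: two molecules that moved freely are one unit at the saddle point, and that motion is now vibration.

Over 76 counted reactions of the class: a median of +10.6 kcal/mol, +10.0 kcal/mol to +12.3 kcal/mol for four in five; here it lies inside that range.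

Adding 10.6 kcal/mol to the electronic barrier of each of these reactions gave the one in free energy to within 1.7 kcal/mol in at least four cases in five: the margin to keep.

18.5 kcal/mol plus 10.6 kcal/mol makes 29.1 kcal/mol; computed: 29.1 kcal/mol; the gap, 0.0 kcal/mol, lies inside the margin. This step's electronic barrier is better taken from ωB97M-V/def2-TZVP, which on the same geometries gives 28.7 kcal/mol.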